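What the forecaster could see was a drawing of the step, the bond that breaks, the level and the medium; what it could not see was a single number from the calculation.

The step as drawn is `CC(C)(C)[C:2]1=[CH:5][C:8](C)(C)[S:6][CH:3]=[CH:7]1>>CC(C)(C)/[C:2]([CH:5]=[C:8](C)C)=[CH:7]/[CH:3]=[S:6]`. On the left sits a six-membered ring. Going round it one meets S6, C3, C7, C2, C5 and C8. C8 carries two methyl groups and C2 carries a tert-butyl group. The ring has two carbon-carbon double bonds, C5-C2 and C7-C3, and a sulfur that joins C3 to C8. On the right the ring is gone, and the sulfur sits at the end of an open chain as a thiocarbonyl on C3. Reading across, S6-C8 breaks. C5-C2 and C7-C3 each drop to a single bond. C8-C5, C2-C7 and S6-C3 each rise to a double bond. The step drawn here, read from left to right, is a six-electron ring opening of a 2H-thiopyran, in which the bond from sulfur to the saturated ring carbon breaks, to an open-chain thiocarbonyl compound with a cis middle double bond.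

The forecaster reasoned that the new carbon-sulfur double bond would be weak next to the single bonds it replaces. It thought the opening should end roughly level with the ring or somewhat above it. A step like that should have its transition state on the product side of the path, with the breaking bond already much stretched and the new conjugated chain largely developed. The forecaster also assumed that the two methyl groups on C8 and the tert-butyl group on C2 would take a little off the barrier. It still expected the basic picture to stay the same. From all this it guessed a late transition state, one value for the S6-C8 distance there and one value for the barrier.

Turning to the calculation, the saddle point carries a single imaginary frequency of 247i cm-1. Along the path the bonds change in one stage. The breaking bond comes next. The closed ring has an S6-C8 distance of 1.86 Å at the reactant end of the path. The optimised saddle point has an S6-C8 distance of 2.65 Å at the transition state. The forecast of 2.45 Å for S6-C8 came out 0.20 Å too short.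

To follow the rest of the ring, by bond order is meant the Wiberg bond order in the IAO basis, by charge the IAO charge, at B3LYP-D3(BJ)/def2-SVP. The two ends of the breaking bond carry S6 with a charge of 0.15 e at the reactant end of the path and C8 with a charge of -0.01 e. Those two atoms then carry S6 with a charge of -0.09 e at the transition state and C8 with a charge of 0.13 e. The bond that breaks stands at S6-C8 with a bond order of 0.26, and S6-C8 has made 74% of its change in bond order. The bonds drawn double in the open chain come to S6-C3 with a bond order of 1.55, C8-C5 with a bond order of 1.49 and C2-C7 with a bond order of 1.41. Those drawn single there stand at C5-C2 with a bond order of 1.33 and C7-C3 with a bond order of 1.38. The blind forecast that the transition state would be late holds: this is a late transition state.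

That leaves the energy, and for that here the level is ωB97M-V/def2-TZVP//B3LYP-D3(BJ)/def2-SVP in the gas phase, energies are told in electronic energy and a barrier is measured from the minimum at the reactant end of the path, save where something else is named. The step as a whole comes with a reaction energy of 24.0 kcal/mol between the minima at the two ends of the path, in electronic energy at ωB97M-V/def2-TZVP//B3LYP-D3(BJ)/def2-SVP in the gas phase. At this level and between these minima, the opening ends further above the ring than the forecaster had guessed. The climb to the transition state comes out as a 31.4 kcal/mol barrier above the minimum at the reactant end of the path, in electronic energy at ωB97M-V/def2-TZVP//B3LYP-D3(BJ)/def2-SVP in the gas phase. The blind forecast of 28.0 kcal/mol for the barrier in electronic energy above the minimum at the reactant end of the path at ωB97M-V/def2-TZVP//B3LYP-D3(BJ)/def2-SVP in the gas phase came out 3.4 kcal/mol too low.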